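`CCO[C@:3]12[C@H](S(C)(=O)=O)[C@@H](C)[C@H:6]([N:4]=[N:5]1)[N:7]=[N:8]2`

Let us start with what sits on the reacting atoms. C3 is a bridgehead carbon that carries the ethoxy group, and its neighbour in the saturated bridge carries the sulfone group. C6 is the other bridgehead, with one hydrogen, and its neighbour carries the methyl group. Two azo bridges span these bridgeheads, one through N4 and N5, the other through N7 and N8.

We write the step on the board: `CCO[C@:3]12[C@H](S(C)(=O)=O)[C@@H](C)[C@H:6]([N:4]=[N:5]1)[N:7]=[N:8]2>>CCO[C:3]1=[N:5][N:4]=[CH:6][C@H](C)[C@H]1S(C)(=O)=O.[N:7]#[N:8]`.

The step drawn here, read from left to right, is a retro-Diels-Alder loss of dinitrogen from the bridged adduct of an azine and an alkene or allene.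

C3-N8 and N7-C6 break, and N7 and N8 leave as dinitrogen. C3-N5 and C6-N4 rise to double bonds, N7-N8 rises to a triple bond, and N4-N5 drops to a single bond. The ring left behind in the product has six atoms.

Before any number, let us follow the forecaster. The forecaster pictured one concerted event with no diradical intermediate. It reasoned that the two bonds had to stretch considerably before the new pi bonds were well formed. The ethoxy oxygen should already donate into the developing carbon-nitrogen double bond at C3. The sulfone and methyl groups should matter little. The forecaster argued that dinitrogen, the relief of a compressed skeleton and conjugation in the new ring should all make the reaction energy strongly negative.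

Now we need a scale. The setting, unless another is named: electronic energy, ωB97M-V/def2-TZVP//B3LYP-D3(BJ)/def2-SVP, the gas phase, with a barrier measured from the reactant at its lowest located minimum.

The calculation finds an 8.6 kcal/mol barrier at ωB97M-V/def2-TZVP//B3LYP-D3(BJ)/def2-SVP in the gas phase, in electronic energy, above the reactant at its lowest located minimum.

The blind forecast of 31.0 kcal/mol for the barrier in electronic energy above the reactant at its lowest located minimum at ωB97M-V/def2-TZVP//B3LYP-D3(BJ)/def2-SVP in the gas phase turned out 22.4 kcal/mol too high.

Let us walk along the kinds of energy. Zero-point energy comes first, with a 7.3 kcal/mol barrier at ωB97M-V/def2-TZVP//B3LYP-D3(BJ)/def2-SVP in the gas phase, in electronic energy with zero-point energy, above the reactant at its lowest located minimum. Next on the board goes a 7.4 kcal/mol barrier at ωB97M-V/def2-TZVP//B3LYP-D3(BJ)/def2-SVP in the gas phase, in enthalpy, above the reactant at its lowest located minimum. Then we write a 7.4 kcal/mol barrier at ωB97M-V/def2-TZVP//B3LYP-D3(BJ)/def2-SVP in the gas phase, in free energy (harmonic, 1 atm), above the reactant at its lowest located minimum. The other standard state brings a 7.4 kcal/mol barrier at ωB97M-V/def2-TZVP//B3LYP-D3(BJ)/def2-SVP in the gas phase, in free energy (harmonic, 1 M), above the reactant at its lowest located minimum.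

The treatment of low modes after Grimme gives each vibration an entropy between that of a harmonic oscillator and that of a free rotor, the softer the vibration the closer to the rotor, while zero-point energy and enthalpy stay harmonic. That treatment yields a 7.3 kcal/mol barrier at ωB97M-V/def2-TZVP//B3LYP-D3(BJ)/def2-SVP in the gas phase, in free energy (low modes after Grimme, 1 atm), above the reactant at its lowest located minimum. Beside it stands a 7.3 kcal/mol barrier at ωB97M-V/def2-TZVP//B3LYP-D3(BJ)/def2-SVP in the gas phase, in free energy (low modes after Grimme, 1 M), above the reactant at its lowest located minimum.

Where does the count begin? Taken from the path's own end, the climb comes out as an 8.6 kcal/mol barrier at ωB97M-V/def2-TZVP//B3LYP-D3(BJ)/def2-SVP in the gas phase, in electronic energy, above the minimum at the reactant end of the path.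

Now to where the step leads. The step closes with a -42.4 kcal/mol reaction energy at B3LYP-D3(BJ)/def2-SVP in the gas phase, in electronic energy, between the minima at the two ends of the path. The calculation then has a -43.2 kcal/mol reaction energy at ωB97M-V/def2-TZVP//B3LYP-D3(BJ)/def2-SVP in the gas phase, in electronic energy, between the minima at the two ends of the path. We also note a -42.5 kcal/mol reaction energy at ωB97M-V/def2-TZVP//B3LYP-D3(BJ)/def2-SVP in the gas phase, in electronic energy, between the separate, relaxed molecules of the two sides.

The blind forecast of -44.0 kcal/mol for the reaction energy in electronic energy between the separate, relaxed molecules of the two sides at ωB97M-V/def2-TZVP//B3LYP-D3(BJ)/def2-SVP in the gas phase turned out 1.5 kcal/mol too low, which counts as a hit.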